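`ON[CH2:8][OH:9].O=[C:1]=[NH:6]`

Look at C8 in `[OH:9][CH2:8]NO`, class: it is bonded to O9, to a nitrogen that bears a hydroxyl group of its own, and to two hydrogens, one of them H8. O9 carries H9, so C8 and O9 together hold both hydrogens that are about to leave. In the partner `[NH:6]=[C:1]=O`, C1 is bonded to a doubly bonded oxygen and to N6. What must happen to reach `[O:9]=[CH:8]NO` and `[NH2:6][CH:1]=O`? H8 has to pass from C8 to C1, and H9 from O9 to N6. Two bonds form, C1-H8 and N6-H9, and two break, C8-H8 and O9-H9. C8-O9 rises to a double bond, and N6-C1 drops to a single bond. At the saddle point the reacting atoms form a ring of six atoms: C8, H8, C1, N6, H9 and O9.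

You now have two open questions. How high is the barrier of this step, and how far does that number differ from level to level? The saddle point and the minima on both sides were optimised at B3LYP-D3(BJ)/def2-SVP in gas phase, and every other level here is a single point on those geometries. The level is B3LYP-D3(BJ)/def2-SVP in the gas phase and the energies are given in electronic energy, unless something else is named; a barrier is counted from the separated molecules.

Take the shifts before the barriers. What does the dispersion term do? At B3LYP-D3(BJ)/def2-SVP, in electronic energy, the D3(BJ) dispersion term lowers the barrier, counted from the separated molecules, by 3.5 kcal/mol. What happens when functional and basis set both change? In electronic energy in the gas phase, the change from B3LYP-D3(BJ)/def2-SVP to M06-2X/def2-TZVP//B3LYP-D3(BJ)/def2-SVP raises the barrier, counted from the separated molecules, by 12.3 kcal/mol. And with one more functional on that triple-zeta basis set? In electronic energy in the gas phase, the change from B3LYP-D3(BJ)/def2-SVP to ωB97M-V/def2-TZVP//B3LYP-D3(BJ)/def2-SVP raises the barrier, counted from the separated molecules, by 12.4 kcal/mol.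

How high is the barrier itself, then? Keeping the structures of the saddle point and of the minima on both sides as B3LYP-D3(BJ)/def2-SVP gave them, the barrier in electronic energy above the separated molecules in the gas phase is 28.4 kcal/mol at B3LYP-D3(BJ)/def2-SVP, 31.9 kcal/mol at B3LYP/def2-SVP, 40.7 kcal/mol at M06-2X/def2-TZVP and 40.8 kcal/mol at ωB97M-V/def2-TZVP.

Now turn to the two sides of the reaction, and keep the same order of levels. What do you get between the separate molecules of `OCNO` and `N=C=O` on one side and `O=CNO` and `NC=O` on the other? The calculation starts you with a -12.9 kcal/mol reaction energy in electronic energy between the separate, relaxed molecules of the two sides at B3LYP-D3(BJ)/def2-SVP in the gas phase. Beside it stands a -12.9 kcal/mol reaction energy in electronic energy between the separate, relaxed molecules of the two sides at B3LYP/def2-SVP//B3LYP-D3(BJ)/def2-SVP in the gas phase. Next comes a -7.3 kcal/mol reaction energy in electronic energy between the separate, relaxed molecules of the two sides at M06-2X/def2-TZVP//B3LYP-D3(BJ)/def2-SVP in the gas phase. The fourth value is a -9.0 kcal/mol reaction energy in electronic energy between the separate, relaxed molecules of the two sides at ωB97M-V/def2-TZVP//B3LYP-D3(BJ)/def2-SVP in the gas phase.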